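What can actually be read off the drawing? In `C[CH:4]=[N+:8]=[N-:3].CS[C:5]#[C:6]C>>CS[C:5]1=[C:6](C)[C@@H:4](C)[N:8]=[N:3]1`, the molecule `C[CH:4]=[N+:8]=[N-:3]` meets the alkyne `C[C:6]#[C:5]SC` and gives the ring `CS[C:5]1=[C:6](C)[C@@H:4](C)[N:8]=[N:3]1`. Two bonds form, C4-C6 and N3-C5, and the drawn product has a ring of five atoms. C4-N8 drops to a single bond, and C6-C5 is drawn as a double bond in the product. C4 bears a methyl group, and C6 bears another. C5 bears the methylthio group. The second member, `C[C:6]#[C:5]C(F)(F)F`, bears the trifluoromethyl group on C5 and keeps the methyl group on C6. Its partner is the same molecule. The one change sits directly on an atom that gains a bond, with nothing else in the drawing altered.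

What should a group on that carbon do? From the structures one would expect the reaction to run mainly through the filled orbital of the dipole and the empty orbital of the alkyne. The forecaster reasoned that the trifluoromethyl group would pull electron density out of the triple bond and lower that empty orbital. It reasoned that sulfur would donate into the triple bond and raise the same orbital. The forecaster concluded that the trifluoromethyl alkyne would have the lower barrier. It guessed a definite size for the gap.

Unless the sentence names something else, read every energy as electronic energy at ωB97M-V/def2-TZVP on geometries from B3LYP-D3(BJ)/def2-SVP in the gas phase and every barrier as measured from the separated molecules. On the ordering of the two barriers, the blind forecast that the trifluoromethyl member would have the lower barrier holds: the barrier in electronic energy above the separated molecules at ωB97M-V/def2-TZVP//B3LYP-D3(BJ)/def2-SVP in the gas phase for the methylthio member, 14.4 kcal/mol, is higher than that for the trifluoromethyl member, 12.4 kcal/mol. The blind forecast of 4.0 kcal/mol for the gap by which the trifluoromethyl member would lie below the other, both barriers taken in electronic energy above the separated molecules at ωB97M-V/def2-TZVP//B3LYP-D3(BJ)/def2-SVP in the gas phase, came out 2.0 kcal/mol too large, which counts as a hit. That leaves the plain difference from one member to the other. In the calculation, the barrier in electronic energy above the separated molecules at ωB97M-V/def2-TZVP//B3LYP-D3(BJ)/def2-SVP in the gas phase of the methylthio member lies 2.0 kcal/mol above that of the trifluoromethyl member.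

A barrier alone says nothing about the structure at its top, so the transition states have to be examined. The bond orders are of Wiberg's kind, in the IAO basis, at B3LYP-D3(BJ)/def2-SVP. How far has N3-C5, the bond at the changed carbon, come in each member, and how far has C4-C6 come, at the other end of the ring? The two members are about the same in the mean share of their change in bond order that the two forming bonds have made, the share of its change in bond order that C4-C6 has made, the share of its change in bond order that N3-C5 has made and the synchronicity, all at the transition state. Where along the path does each transition state stand? The transition state is early in both members.

Where does the step end up, once the ring is closed? For the computed end points, the reaction energy in electronic energy between the separate, relaxed molecules of the two sides at ωB97M-V/def2-TZVP//B3LYP-D3(BJ)/def2-SVP in the gas phase for the trifluoromethyl member, -60.2 kcal/mol, is lower than that for the methylthio member, -58.5 kcal/mol. A sceptic also asks what the geometry's own level gives. The barrier in electronic energy above the separated molecules at B3LYP-D3(BJ)/def2-SVP in the gas phase for the trifluoromethyl member, 9.8 kcal/mol, is lower than that for the methylthio member, 11.4 kcal/mol.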